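`Cl[C:1]#[N+:9][O-:3].COC(=O)[C:6]#[C:5]C(F)(F)F`

Two bonds have to be made: C1-C6 forms between the chlorine-bearing carbon of `Cl[C:1]#[N+:9][O-:3]` and the ester-bearing alkyne carbon of `COC(=O)[C:6]#[C:5]C(F)(F)F`, and O3-C5 forms between the terminal oxygen and the alkyne carbon that carries the trifluoromethyl group. As drawn, none of the existing bonds is cleaved. The chain C1, N9, O3 stays connected, and so does the pair C5, C6. The triple bond C1-N9 of the reactant is drawn as a ring bond in the product, and the alkyne bond C6-C5 likewise becomes a ring bond. The product `COC(=O)[c:6]1[c:1](Cl)[n:9][o:3][c:5]1C(F)(F)F` holds a ring of five atoms, made of C1, N9, O3, C5 and C6, with chlorine on C1, the ester group on C6 and the trifluoromethyl group on C5. At the saddle point the reacting atoms form a ring of five atoms as well. The saddle point and the minima on both sides were optimised at B3LYP-D3(BJ)/def2-SVP in the gas phase; every other level named below is a single point on those structures.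

How high does the saddle point lie above the two separate molecules, and what does the step release? A convention comes before the numbers: what follows is electronic energy at B3LYP-D3(BJ)/def2-SVP in the gas phase wherever nothing else is named, with each barrier counted from the separated molecules. For the geometry's own level the calculation finds a barrier in electronic energy above the separated molecules at B3LYP-D3(BJ)/def2-SVP in the gas phase that comes to 3.1 kcal/mol. The ring closure comes with a reaction energy of -93.1 kcal/mol in electronic energy between the separate, relaxed molecules of the two sides at B3LYP-D3(BJ)/def2-SVP in the gas phase.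

What does each of the other levels make of the same structures? The level that shares its functional name with the geometry's own is taken next, and it yields a barrier in electronic energy above the separated molecules at B3LYP-D3(BJ)/6-31G(d)//B3LYP-D3(BJ)/def2-SVP in the gas phase that comes to 1.6 kcal/mol. As for the difference, set against B3LYP-D3(BJ)/def2-SVP, B3LYP-D3(BJ)/6-31G(d)//B3LYP-D3(BJ)/def2-SVP lowers the barrier, counted from the separated molecules, by 1.5 kcal/mol, both in electronic energy in the gas phase. The product side at this level enters with a reaction energy of -98.1 kcal/mol in electronic energy between the separate, relaxed molecules of the two sides at B3LYP-D3(BJ)/6-31G(d)//B3LYP-D3(BJ)/def2-SVP in the gas phase.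

Next in the sequence of names, the single points show a barrier in electronic energy above the separated molecules at M06-2X/6-311+G(d,p)//B3LYP-D3(BJ)/def2-SVP in the gas phase that comes to 7.4 kcal/mol. In the comparison of the two, set against B3LYP-D3(BJ)/def2-SVP, M06-2X/6-311+G(d,p)//B3LYP-D3(BJ)/def2-SVP raises the barrier, counted from the separated molecules, by 4.3 kcal/mol, both in electronic energy in the gas phase. The accompanying value for the whole step is a reaction energy of -96.2 kcal/mol in electronic energy between the separate, relaxed molecules of the two sides at M06-2X/6-311+G(d,p)//B3LYP-D3(BJ)/def2-SVP in the gas phase.

The remaining level returns a barrier in electronic energy above the separated molecules at ωB97M-V/def2-TZVP//B3LYP-D3(BJ)/def2-SVP in the gas phase that comes to 7.1 kcal/mol. The step as a whole is computed with a reaction energy of -97.5 kcal/mol in electronic energy between the separate, relaxed molecules of the two sides at ωB97M-V/def2-TZVP//B3LYP-D3(BJ)/def2-SVP in the gas phase. For the barrier, set against B3LYP-D3(BJ)/def2-SVP, ωB97M-V/def2-TZVP//B3LYP-D3(BJ)/def2-SVP raises the barrier, counted from the separated molecules, by 4.0 kcal/mol, both in electronic energy in the gas phase.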